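I look at the drawing before anything else. The parent reaction is `[CH2:6]=[CH:5][CH:3]=[CH2:8].FC[CH:4]=[O:2]>>FC[C@@H:4]1[CH2:6][CH:5]=[CH:3][CH2:8][O:2]1`. On the aldehyde side, `[O:2]=[CH:4]CF`, the carbonyl carbon C4 carries a fluoromethyl group, and O2 carries nothing beyond its bond to C4. On the diene side, `[CH2:6]=[CH:5][CH:3]=[CH2:8]`, the end carbons are C6 and C8, and the inner carbons are C5 and C3. In this member C6 carries hydrogen.

Now the change. The second diene is `[CH2:8]=[CH:3]/[CH:5]=[CH:6]/C1CC1`, with a cyclopropyl group on C6. That is the one difference. The group sits directly on a reacting atom. C6 takes C4 as its new partner.

I count the bonds. C6-C4 forms and C8-O2 forms. C4-O2 drops to a single bond. C6-C5 and C3-C8 drop to single bonds, and C5-C3 rises to a double bond. The atoms C4, C6, C5, C3, C8 and O2 close a ring of six. The products are `FC[C@@H]1CC=CCO1` and `FC[C@H]1OCC=C[C@@H]1C1CC1`.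

What should the new group do? The forecaster reasoned that the aldehyde would be the electron-poor partner and the diene the donor. It expected the cyclopropyl group to give electron density through its bent ring bonds and to favour the addition. The forecaster thought the group's place on C6 would bring only a small penalty. It reasoned that conjugation would also stabilise the diene itself and eat into the electronic gain. The forecaster concluded that the donor effect would outweigh these; it guessed that the cyclopropyl member would have the lower barrier, and it guessed a figure for the gap.

What follows is electronic energy at ωB97M-V/def2-TZVP on geometries from B3LYP-D3(BJ)/def2-SVP in the gas phase, with each barrier counted from the separated molecules, wherever nothing else is named. On the direction of the effect, the blind forecast that the cyclopropyl member would have the lower barrier does not hold: the barrier in electronic energy above the separated molecules at ωB97M-V/def2-TZVP//B3LYP-D3(BJ)/def2-SVP in the gas phase for the hydrogen member, 24.0 kcal/mol, is lower than that for the cyclopropyl member, 27.1 kcal/mol. The blind forecast of 1.3 kcal/mol for the gap by which the cyclopropyl member would lie below the other, both barriers taken in electronic energy above the separated molecules at ωB97M-V/def2-TZVP//B3LYP-D3(BJ)/def2-SVP in the gas phase, came out 4.4 kcal/mol too large. Going from the hydrogen member to the cyclopropyl member, the barrier in electronic energy above the separated molecules at ωB97M-V/def2-TZVP//B3LYP-D3(BJ)/def2-SVP in the gas phase of the cyclopropyl member lies 3.1 kcal/mol above that of the hydrogen member.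

Now I open each transition state and go bond by bond. Both are exo, and in both the reacting atoms form a ring of six atoms. The bond orders are of Wiberg's kind, in the IAO basis, at B3LYP-D3(BJ)/def2-SVP. The group stands on C6. The bond to ask about is C6-C4. The two members are about the same in the mean share of their change in bond order that the two forming bonds have made and the share of its change in bond order that C6-C4 has made, all at the transition state.

Then I go to the other end of the diene, where C8 meets O2. The share of its change in bond order that C8-O2 has made at the transition state of the hydrogen member, 34%, is smaller than that at the transition state of the cyclopropyl member, 40%.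

Next question: how evenly do the two forming bonds change? The synchronicity at the transition state of the hydrogen member, 0.86, is smaller than that at the transition state of the cyclopropyl member, 0.96.

Where does the saddle point sit on the path? The transition state is central in both members.

Now the end of the step, the two products. The reaction energy in electronic energy between the separate, relaxed molecules of the two sides at ωB97M-V/def2-TZVP//B3LYP-D3(BJ)/def2-SVP in the gas phase for the hydrogen member, -29.8 kcal/mol, is lower than that for the cyclopropyl member, -26.7 kcal/mol.

One check remains, on the geometries' own footing. The barrier in electronic energy above the separated molecules at B3LYP-D3(BJ)/def2-SVP in the gas phase for the hydrogen member, 18.1 kcal/mol, is lower than that for the cyclopropyl member, 20.4 kcal/mol.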